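`CC(C)(c1cccc(Cl)c1)[C:7]#[CH:2].C[S:4][OH:8]>>CC(C)(c1cccc(Cl)c1)[C:7](=[CH2:2])[S@@:4](C)=[O:8]`

`CC(C)(C1CCC1)[C:7]#[CH:2].C[S:4][OH:8]>>CC(C)(C1CCC1)[C:7](=[CH2:2])[S@:4](C)=[O:8]`

The two reactions drawn here belong to one class: read from left to right, each is a syn addition of a sulfenic acid to an alkyne over five centres, giving the vinyl sulfoxide.

The 3-chlorophenyl member and the cyclobutyl member share one partner, a sulfenic acid in which S4 carries a methyl group and O8, and O8 carries H8. The other partner in each is a terminal alkyne: C2 bears one hydrogen, and C7, triply bonded to C2, bears a quaternary carbon with two methyl groups. In each reaction, two bonds form and one breaks. H8 passes from O8 to C2, so O8-H8 breaks and C2-H8 forms. C7-S4 forms in the same step and joins the sulfur to the internal alkyne carbon. C2-C7, drawn triple in the alkyne, is drawn double in the product. Sulfur and oxygen stay bonded to each other, and the product draws that link as a double bond. The quaternary carbon stands next to C7, and none of its bonds changes. The changed group is attached to this quaternary carbon, so a single carbon separates it from C7. In the 3-chlorophenyl member, that group is a benzene ring with chlorine meta to the point of attachment. In the cyclobutyl member, it is a saturated ring of four carbons, attached through one ring carbon. Each product is a vinyl sulfoxide: C2 is now a methylene end, C7 bears S4 and the quaternary carbon, and S4 bears the methyl group, O8 and C7.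

The energies in both media rest on the geometries optimised in the gas phase; which barrier is the lower is said only for gaps over 1.0 kcal/mol; a barrier means, for both members, the height above the separated molecules; the kind of energy and the level stay the same throughout: electronic energy, at B3LYP-D3(BJ)/def2-SVP. In the gas phase, the 3-chlorophenyl member has a barrier of 3.2 kcal/mol and the cyclobutyl member one of 8.4 kcal/mol: the two lie 5.2 kcal/mol apart, and the 3-chlorophenyl member has the lower barrier. The barriers in a conductor-like polarizable continuum model of toluene are 5.1 kcal/mol for the 3-chlorophenyl member and 9.8 kcal/mol for the cyclobutyl member: the 3-chlorophenyl member has the lower one, by 4.7 kcal/mol. Set against the gas phase, the conductor-like model of toluene moves the 3-chlorophenyl member's barrier by +1.9 kcal/mol and the cyclobutyl member's by +1.4 kcal/mol; the cyclobutyl member's barrier less the 3-chlorophenyl member's makes a gap of +5.2 kcal/mol before the change and of +4.7 kcal/mol after, a move of 0.5 kcal/mol. For the 212 pairs counted in this class, which 169 reactions make up, the median size of a barrier's move is 1.7 kcal/mol, that of a gap's move 0.2 kcal/mol; 0.4 kcal/mol or less holds for eight of ten gaps; the order that is called in the gas phase, in 99 pairs, stands in the conductor-like model of toluene in 94, is turned round in none and is too close to call in 5; the count holds this pair too. Where a further pair of the class comes in, the gap in the gas phase stands for the gap in the conductor-like model of toluene, give or take 0.4 kcal/mol in eight cases of ten; the barriers themselves move at least twice as far: 1.7 kcal/mol in the median against 0.2 kcal/mol; none of these numbers says how accurate the continuum model is. The gap of this pair moves by 0.5 kcal/mol, which lies beyond the 0.4 kcal/mol of eight in ten; and the order stands: the lower barrier is the 3-chlorophenyl member's in the gas phase and in the conductor-like model of toluene.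

How often such an estimate holds was counted on some computed cases of the class; for further cases it may hold less often.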